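Start with what sits where. In `COC(=O)[C:8]1=[CH:9][C@@:3](C)([C:6](=O)OC)[CH:5]=[CH:4]1` the ring carbon C3 carries a methyl group and an ester group, whose carbonyl carbon is C6. C3 is bonded to C5 and C9. C5 bears one hydrogen and a double bond to C4. C9 bears one hydrogen and a double bond to C8, which carries a second ester group.

The whole change as drawn is `COC(=O)[C:8]1=[CH:9][C@@:3](C)([C:6](=O)OC)[CH:5]=[CH:4]1>>COC(=O)[C:8]1=[CH:4][C@H:5]([C:6](=O)OC)[C:3](C)=[CH:9]1`. Read from left to right, C6-C3 breaks and C6-C5 forms, so the ester group moves to the neighbouring ring carbon. C3-C9 and C4-C8 rise to double bonds, while C5-C4 and C8-C9 drop to single bonds. The methyl group stays on C3.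

As drawn, from left to right, this step is a [1,5]-sigmatropic shift of an acyl group around a cyclopentadiene ring.

From the structures alone, the carbonyl of the moving ester group would be expected to lean toward the ring and help bridge the two ends. The forecaster reasoned that a fully substituted carbon must open at C3, and that this should keep the shift from being easy. The forecaster expected the product to lie below the reactant. The forecaster argued that a methyl group on a double bond should help, and that an ester group on C5 between two double bonds should help too.

How high is the climb? For the numbers that come next, unless something else is named, an energy here is an electronic energy at ωB97M-V/def2-TZVP on geometries from B3LYP-D3(BJ)/def2-SVP in the gas phase, and a barrier is counted from the reactant at its lowest located minimum. The calculation arrives at a barrier of 30.9 kcal/mol in electronic energy above the reactant at its lowest located minimum at ωB97M-V/def2-TZVP//B3LYP-D3(BJ)/def2-SVP in the gas phase. On the height of the climb, the blind forecast of 27.0 kcal/mol for the barrier in electronic energy above the reactant at its lowest located minimum at ωB97M-V/def2-TZVP//B3LYP-D3(BJ)/def2-SVP in the gas phase was 3.9 kcal/mol too low.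

Now the kinds of energy. Adding zero-point energy brings a barrier of 29.5 kcal/mol in electronic energy with zero-point energy above the reactant at its lowest located minimum at ωB97M-V/def2-TZVP//B3LYP-D3(BJ)/def2-SVP in the gas phase. Going on to enthalpy, the figure is a barrier of 29.3 kcal/mol in enthalpy above the reactant at its lowest located minimum at ωB97M-V/def2-TZVP//B3LYP-D3(BJ)/def2-SVP in the gas phase.

The free energy of activation is the gap in free energy between the reactant and the saddle point, the quantity that governs how fast a step goes at a given temperature. The harmonic treatment yields a barrier of 30.4 kcal/mol in free energy (harmonic, 1 atm) above the reactant at its lowest located minimum at ωB97M-V/def2-TZVP//B3LYP-D3(BJ)/def2-SVP in the gas phase. The treatment of the low modes yields a barrier of 29.9 kcal/mol in free energy (low modes after Grimme, 1 atm) above the reactant at its lowest located minimum at ωB97M-V/def2-TZVP//B3LYP-D3(BJ)/def2-SVP in the gas phase. Switching the standard state puts the harmonic count at a barrier of 30.4 kcal/mol in free energy (harmonic, 1 M) above the reactant at its lowest located minimum at ωB97M-V/def2-TZVP//B3LYP-D3(BJ)/def2-SVP in the gas phase. The same switch puts the low-mode count at a barrier of 29.9 kcal/mol in free energy (low modes after Grimme, 1 M) above the reactant at its lowest located minimum at ωB97M-V/def2-TZVP//B3LYP-D3(BJ)/def2-SVP in the gas phase.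

The path also has a starting point of its own. From that zero, the calculation has a barrier of 30.5 kcal/mol in electronic energy above the minimum at the reactant end of the path at ωB97M-V/def2-TZVP//B3LYP-D3(BJ)/def2-SVP in the gas phase.

Where does the step lead? The path ends with a reaction energy of -2.9 kcal/mol in electronic energy between the minima at the two ends of the path at ωB97M-V/def2-TZVP//B3LYP-D3(BJ)/def2-SVP in the gas phase. The geometry level has a reaction energy of -4.0 kcal/mol in electronic energy between the minima at the two ends of the path at B3LYP-D3(BJ)/def2-SVP in the gas phase. The separate molecules have a reaction energy of -3.2 kcal/mol in electronic energy between the separate, relaxed molecules of the two sides at ωB97M-V/def2-TZVP//B3LYP-D3(BJ)/def2-SVP in the gas phase. The blind forecast of -4.0 kcal/mol for the reaction energy in electronic energy between the separate, relaxed molecules of the two sides at ωB97M-V/def2-TZVP//B3LYP-D3(BJ)/def2-SVP in the gas phase was 0.8 kcal/mol too low, which counts as a hit.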